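`[Pd:6]([CH2:3][CH2:4]c1cc(cc(Cl)c1)-c1ccc(-c2ccc(o2)/C(N)=N\[H])o1)([Br:2])<-[P:5](C(C)(C)C)(C(C)(C)C)C(C)(C)C`

Next to Pd6 we draw C3, a methylene carbon, and C3 is bonded to C4, which carries H4 and an aryl ring; that ring holds a chlorine and a chain of furan rings ending in an amidine: `[Pd:6]([CH2:3][CH2:4]c1cc(cc(Cl)c1)-c1ccc(-c2ccc(o2)/C(N)=N\[H])o1)([Br:2])<-[P:5](C(C)(C)C)(C(C)(C)C)C(C)(C)C>>[PdH:6]<-1([Br:2])(<-[P:5](C(C)(C)C)(C(C)(C)C)C(C)(C)C)<-[CH2:3]=[CH:4]1c1cc(-c2oc(cc2)-c2oc(/C(=N\[H])N)cc2)cc(c1)Cl`. As drawn, the step is a beta-hydride elimination at palladium. We park the aryl ring, its chlorine and its furans at the edge of the board and keep our eyes on the metal. The origin of both geometries and energies is OrbMol v2, a neural network potential. The ligands on Pd6 at the start include tri-tert-butylphosphine and bromide. With these groups in place, we ask which bonds change across the step. By the drawing, Pd6-H4 forms, and C4-H4 breaks; C4 joins Pd6 as part of the bound alkene. That leaves us with questions the drawing keeps open. Does anything hold H4 before the step begins? Though it is not drawn, at the start H4 and C4 are already held by Pd6, an agostic contact. How do the groups stand around Pd6 at each end of the step? On Pd6, C3 lies opposite P5 at the start and the former H4 opposite Br2 at the end; rearranged forms were not computed.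

Now we walk through the shape, point by point, and we begin with the travelling hydrogen. How far does H4 get from C4 on the way up? C4-H4 is 1.20 Å in the starting form and 1.62 Å at the top of the barrier. How does it settle on the metal? Pd6-H4 passes from 1.55 Å at the top of the barrier to 1.51 Å in the final form. What angle does it make between its partners? At the top of the barrier the angle C4-H4-Pd6 is 90°, in the final form 69°. Does C4 stay with Pd6 while it gives up H4? Pd6-C4 is 2.30 Å in the starting form and 2.25 Å at the top of the barrier. What do the carbons do as the alkene forms? Pd6-C3 runs from 2.02 Å through 2.13 Å at the top of the barrier to 2.34 Å, and C3-C4 is 1.48 Å in the starting form, 1.41 Å at the top of the barrier and 1.36 Å in the final form. What do the other ligands do meanwhile? Pd6-P5 runs from 2.43 Å through 2.36 Å at the top of the barrier to 2.30 Å, and in the starting form Pd6-Br2 is 2.45 Å, at the top of the barrier 2.51 Å, in the final form 2.56 Å.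

OrbMol v2 approximates ωB97M-V/def2-TZVPD, and a small network trained at that level on like steps corrected the electronic energies. How tall is the climb, and where does the step end? The zero is the starting form, with gas-phase electronic energy. We climb to a saddle point 1.7 kcal/mol above the start. One initial conformer stands behind the barrier. The step ends 3.2 kcal/mol below its start. One barrier of the step, forward or back, is near the error of the method. Zero-point energy is not part of the electronic energies, and a hydrogen moves in this step. Only this step of the cycle was calculated.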